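What could the forecaster see? I start there. It had the two drawn molecules, the product, the bonds that change, the level and the medium. It had no number of the calculation.

I read the structures myself. Partner A is `CS[c:5]1[cH:4][cH:1][cH:6]o1`, which bears C1, C4, C5 and C6, and partner B is `[CH2:9]=[CH:2]C(N)=O`, which bears C2 and C9. In partner A, C5 carries the methylthio group and sits next to the ring oxygen. C6 is the other carbon next to that oxygen and carries only a hydrogen. C4 and C1 lie between them. In partner B, C2 carries the amide group and C9 is the methylene end.

The product tells me what must happen. C5-C2 forms. C6-C9 forms. C5-C4 drops to a single bond, and C1-C6 drops to a single bond too. C4-C1 rises to a double bond. C2-C9 drops to a single bond. The oxygen ends up as a bridge between C5 and C6. The whole change reads `CS[c:5]1o[cH:6][cH:1][cH:4]1.NC(=O)[CH:2]=[CH2:9]>>CS[C@@:5]12O[C@@H:6]([CH:1]=[CH:4]1)[CH2:9][C@@H:2]2C(N)=O`. The reacting atoms form a ring of six atoms at the saddle point, and the arrangement is exo, with the amide carbonyl group s-cis to the reacting C2-C9 double bond.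

Now the forecaster's reasoning. The forecaster reasoned that the methylthio group on C5 pushes electron density into the ring of partner A, and it reasoned that C6 would then be the most nucleophilic carbon. The forecaster thought that the amide group on C2 pulls on the double bond of partner B, so that C9 should be the most electrophilic site. From this pairing it expected C6-C9 to be the shorter of the two new contacts at the saddle point. It expected C5-C2 to be the longer one. The forecaster argued that C5 would become a quaternary carbon and that this too should keep C5-C2 long.

On the barrier, the forecaster reasoned that the ring of partner A would give up its special stabilisation and that this should cost energy. It expected the methylthio group to take something off again. It expected the bringing together of two molecules to add a cost. On the look of the saddle point, the forecaster judged that the geometry would lie about midway between the two sides.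

That is the forecast. I go on to the optimised saddle point, one bond at a time.

I take the bond at the substituted carbons. The optimised structure has a C5-C2 distance of 2.55 Å at the transition state. The forecast of 2.60 Å for C5-C2 is 0.05 Å longer than the calculated value and counts as a hit.

Then the bond at the unsubstituted ends. Here the distance found is a C6-C9 distance of 1.87 Å. On this length, the forecast of 2.10 Å for C6-C9 is 0.23 Å longer than the calculated value.

How far has each bond come? I need a measure for that. A word on it: the bond orders are of Wiberg's kind, in the IAO basis and the charges are IAO charges, at B3LYP-D3(BJ)/def2-SVP. By that measure C5-C2 stands at 24% of its change in bond order at the transition state, and C6-C9 stands at 60% of its change in bond order. I also note that on average the two forming bonds stand at 42% of their change in bond order. Where does that place the saddle point on the path? The blind forecast that the transition state would be central holds: the saddle point is central.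

What does reaching this geometry cost each molecule? Before any energy I fix the convention: barriers are counted from the separated molecules; unless something else is named they are given in free energy (low modes after Grimme, 1 M), in the gas phase, at ωB97M-V/def2-TZVP//B3LYP-D3(BJ)/def2-SVP. Splitting the electronic barrier into its parts, the 20.2 kcal/mol of electronic energy to distort partner A, the 13.9 kcal/mol of electronic energy to distort partner B and the electronic interaction energy of -22.3 kcal/mol between them add up to the barrier of 11.8 kcal/mol in electronic energy above the separated molecules at B3LYP-D3(BJ)/def2-SVP in the gas phase.

How does the free-energy barrier depend on the method? The geometry stays fixed and only the energy is re-evaluated. I step through three of the methods. One gives a 22.8 kcal/mol barrier in free energy (low modes after Grimme, 1 M) above the separated molecules at PBE0-D3(BJ)/def2-SVP//B3LYP-D3(BJ)/def2-SVP in the gas phase. Another gives a 25.9 kcal/mol barrier in free energy (low modes after Grimme, 1 M) above the separated molecules at B3LYP-D3(BJ)/def2-SVP in the gas phase. A third gives a 30.6 kcal/mol barrier in free energy (low modes after Grimme, 1 M) above the separated molecules at B3LYP-D3(BJ)/def2-TZVP//B3LYP-D3(BJ)/def2-SVP in the gas phase.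

I finish with the reference method, the one against which the barrier is judged. There the calculation arrives at a 32.5 kcal/mol barrier in free energy (low modes after Grimme, 1 M) above the separated molecules at ωB97M-V/def2-TZVP//B3LYP-D3(BJ)/def2-SVP in the gas phase. Set against this, the blind forecast of 27.0 kcal/mol for the barrier in free energy (low modes after Grimme, 1 M) above the separated molecules at ωB97M-V/def2-TZVP//B3LYP-D3(BJ)/def2-SVP in the gas phase lies 5.5 kcal/mol under the calculated value.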